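Start with what you can read off the drawing, the groups on or next to the reacting atoms: `C[N:5]=[N+:9]=[N-:3].C/[CH:8]=[CH:1]\[N+](=O)[O-]>>C[N:5]1[N:9]=[N:3][C@H:1]([N+](=O)[O-])[C@@H:8]1C`. As drawn, from left to right, this step is a 1,3-dipolar cycloaddition of an azide to an alkene. On the left you have methyl azide, a chain of three nitrogens, N5, N9 and N3, with a methyl group on N5. N9 carries a formal plus charge and N3 a formal minus charge. What does the other molecule bring? It has a carbon-carbon double bond between C8 and C1, each carbon bearing one hydrogen. C8 also bears a methyl group and C1 a nitro group, and these two groups stand on the same side of the double bond as drawn. Which atoms join? N5, the azide end with the methyl group, bonds to C8, so N5-C8 forms. N3, the end with no group, bonds to C1, the carbon with the nitro group, so N3-C1 forms. And the old bonds? C8-C1 drops to a single bond, and N5-N9 drops to a single bond. The product is a ring of five atoms, in the order N5, N9, N3, C1, C8, and it has no formal charges on N9 and N3. Barriers are heights above the separated molecules; the barriers told here are electronic energies, all at B3LYP-D3(BJ)/def2-SVP; the geometries are those optimised in the gas phase, and a solvent model enters by single-point energies on them. This step's barrier is 11.8 kcal/mol in a conductor-like polarizable continuum model of acetonitrile and 10.7 kcal/mol in the SMD (solvation model based on density) continuum model of acetonitrile: the change of model shifts the barrier by -1.1 kcal/mol. Taking the 647 counted steps of the class together, the median of the shifts is -1.4 kcal/mol, and -1.7 kcal/mol to -1.0 kcal/mol is the span of eight in ten; this step belongs to those counted and lies within that span. Where a further step of this class comes in, the class's rule gives that step's barrier in the SMD model of acetonitrile as the one in the conductor-like model of acetonitrile less 1.4 kcal/mol; the margin on that is 0.4 kcal/mol (so far does the span reach from its median); what the margin covers is the shift's spread among the counted steps, not a model's error. Taking this step as the case, 11.8 kcal/mol less 1.4 kcal/mol is 10.4 kcal/mol, and the calculation in the SMD model of acetonitrile has 10.7 kcal/mol; the gap, 0.3 kcal/mol, lies inside the margin; with nothing taken off the gap would be 1.1 kcal/mol.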